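On seeing the structures, the forecaster thought of a shift of a vinyl group over three atoms. The reactant is `C=CC(=O)/C(C)=C\N` and the product is `C=C[C@H](N)C(C)=C=O`; with labels the step reads `C=[CH:6][C:8](=O)/[C:4](C)=[CH:5]\N>>C=[CH:6][C@H:5](N)[C:4](C)=[C:8]=O`. Between the two drawings C5-C6 forms and C8-C6 breaks. C4-C5 drops to a single bond, and C8-C4 rises to a double bond. The reacting atoms C8, C4, C5 and C6 form a ring of four atoms at the transition state.

The forecaster reasoned that a migration through such a small ring should be costly, since the migrating carbon would have to be partly bonded to two centres at once. It reasoned that the amino group on C5 would let the enamine unit polarise, so that the vinyl group could depart from C8 with anionic character and be received at C5. The forecaster held that this polar character would reduce the cost, but that it would leave the barrier high. The product was expected to lie above the reactant, since the forecaster judged that the conjugation of amino group and carbonyl group would be given up in it. The forecaster concluded that the transition state should therefore be late. The new bond was expected to be fairly well developed, and the old bond was expected to be stretched to a greater length than the new one.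

The geometry of the saddle point comes next. The calculation gives lengths of 1.98 Å for C5-C6 and 1.78 Å for C8-C6 at the transition state. A note on terms belongs here: by bond order is meant the Wiberg bond order in the IAO basis, by charge the IAO charge, at B3LYP-D3(BJ)/def2-SVP on the data set's geometries. In these terms the calculation gives C5-C6 with a bond order of 0.46 at the transition state and C8-C6 with a bond order of 0.58. The two bonds of the carbon backbone appear as C8-C4 with a bond order of 1.49 and C4-C5 with a bond order of 1.05. On how far each of the two migrating contacts has come: C5-C6 has made 46% of its change in bond order, and C8-C6 has made 44% of its change in bond order. The charges speak to the polar picture, and the calculation gives -0.22 e on C6, 0.33 e on C8 and 0.11 e on C5.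

The energies need a convention: barriers are counted from the reactant as the data set optimised it on its own; unless something else is named they are given in electronic energy, in the gas phase, at B3LYP-D3/TZVP. The energies are the RGD1 data set's own, at B3LYP-D3/TZVP; the set assigned the saddle point to this reaction with a trained classifier and reports no path followed from it at a DFT level; bond orders and charges are ours, at B3LYP-D3(BJ)/def2-SVP on the data set's geometries. For the forward direction the calculation gives a 70.4 kcal/mol barrier in electronic energy at B3LYP-D3/TZVP in the gas phase (above the reactant as the data set optimised it on its own). The two sides of the step are set apart by a reaction energy of 22.6 kcal/mol in electronic energy at B3LYP-D3/TZVP in the gas phase (between the molecules of the two sides, each as the data set optimised it on its own). For the way back the calculation gives a reverse barrier of 47.8 kcal/mol in electronic energy at B3LYP-D3/TZVP in the gas phase (above the product as the data set optimised it on its own).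

The verdicts can now be taken item by item. On the height of the barrier: the blind forecast of 43.0 kcal/mol for the barrier in electronic energy at B3LYP-D3/TZVP in the gas phase (above the reactant as the data set optimised it on its own) came out 27.4 kcal/mol too low. On the forming bond: the blind forecast of 2.05 Å for C5-C6 at the transition state came out 0.07 Å too long, which counts as a hit. On the breaking bond: the forecast of 2.20 Å for C8-C6 came out 0.42 Å too long. On the position of the saddle point: the blind forecast that the transition state would be late does not hold: the transition state is central.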